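Bonds to make and break in `C[C:6](=O)[O:4]/[C:5](C)=[C:2](/C)[C:8](C(F)(F)F)=[O:3]>>C[C:6](=O)[O:3]/[C:8](C(F)(F)F)=[C:2](/C)[C:5](C)=[O:4]`: O3-C6 forms and O4-C6 breaks, and the acetyl group, with C6 as its carbonyl carbon, moves from one oxygen to the other. The reactant is an enol ester. O4 is the ester oxygen, held between C6 and the alkene carbon C5, and C5 carries a methyl group. C5 is double-bonded to C2, which carries a second methyl group and the ketone carbon C8. C8 holds the carbonyl oxygen O3 and a trifluoromethyl group. Looking at the drawing as a bench chemist, O3 and O4 sit at the two ends of the chain C8, C2, C5. Along that chain the bonding shifts as well: C8-C2 rises to a double bond, C2-C5 drops to a single bond, C5-O4 rises to a double bond and O3-C8 drops to a single bond. The product is again an enol ester, now with the acetyl group on O3. C8 is its alkene carbon, bearing the trifluoromethyl group, and C5 has become a ketone carbon. We have computed 34 reactions of this reaction's class ourselves and counted them into a card (a summary in numbers, counted over reactions of one class); as drawn, each of them is a 1,5-shift of an acyl group between the two oxygens of an enol ester of a 1,3-dicarbonyl compound; these reactions all start from an enol ester, carbonate, thiocarbonate or carbamate formed at the acetyl group of a 1,3-diketone or the formyl group of a 3-oxoaldehyde. A barrier counts from the minimum at the reactant end of the path; all energies are electronic, at ωB97M-V/def2-TZVP//B3LYP-D3(BJ)/def2-SVP in the gas phase. The barriers on the card centre on a median of 14.8 kcal/mol and, for eight of ten, stay between 13.8 kcal/mol and 17.5 kcal/mol. For a member left out, the estimate by the others' median lies 1.5 kcal/mol from its calculated barrier on the mean; it comes within two kcal/mol for 71% of the members. For this reaction the estimate, the median of the other members, is 14.8 kcal/mol. This reaction's own calculation finds a barrier of 15.1 kcal/mol. Of the card's barriers eight in ten fill a range, and this one lies inside it. The estimate stands 0.3 kcal/mol too low, which is smaller than the 1.5 kcal/mol that the card errs by on the mean. At the saddle point, for O3-C6 eight of ten of the card's reactions have 1.71 Å to 1.79 Å, the card estimates 1.75 Å, and the calculation gives 1.76 Å; for O4-C6 eight of ten of the card's reactions have 1.70 Å to 1.80 Å, the card estimates 1.76 Å, and the calculation gives 1.76 Å.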